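How far does the barrier of this step shift between two kinds of calculation, and what do I allow for on a next step of its class?

Good question, and we begin with the groups on the reacting atoms, which you can read straight off the reaction as drawn: `C[C:7]1=C[C:8](C)=[C:1](C)[C:3]1=O>>C[C:7]1=C[C:8]1(C)[C:1](C)=[C:3]=O`. By its class are meant the steps of two public data sets, computed anew, that share its pattern of bonds formed, broken and changed in order between the same elements.

Take the left side. The molecule is a cyclopentadienone with three methyl groups, a five-membered ring of carbon atoms. C3 is the carbonyl carbon, bearing the oxygen, and it has two ring neighbours, C1 and C7. Each of those neighbours carries a methyl group. C8, the other ring neighbour of C1, carries a methyl group as well. One further ring carbon, unlabelled and bearing a hydrogen, stands between C7 and C8. The ring has two carbon-carbon double bonds: C1 to C8, and C7 to the unlabelled carbon.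

Now the bonds, one at a time. C3-C7 breaks, which opens the five-membered ring at the carbonyl carbon. C7-C8 forms, joining two atoms that each carry a methyl group and that were linked through the unlabelled carbon. C3-C1 rises to a double bond, and C1-C8 drops to a single bond. No hydrogen moves, and no methyl group leaves its atom. At the saddle point, the reacting atoms C1, C3, C7 and C8 form a ring of four atoms.

The product, `C[C:1](=[C:3]=O)[C:8]1(C)C=[C:7]1C`, has two new features. One is a cyclopropene: a three-membered ring of C7, C8 and the unlabelled carbon, in which C8 now bears four carbon neighbours. The other is a ketene: C3 is doubly bonded to both C1 and its oxygen, and C1 bears its methyl group and C8.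

Counted from the minimum at the reactant end of the path: electronic energies, gas phase, geometries from B3LYP-D3(BJ)/def2-SVP throughout. +1.3 kcal/mol: by so much this step's barrier moves from M06-2X/def2-TZVP, 82.3 kcal/mol, to ωB97M-V/def2-TZVP, 83.6 kcal/mol. Its class, 808 steps computed alike, has a median of +0.4 kcal/mol for that change, with eight of ten from -1.1 kcal/mol to +2.2 kcal/mol: this step lies inside that span. Between M06-2X/def2-TZVP and ωB97M-V/def2-TZVP the class's median move is small, +0.4 kcal/mol: on a next step of this class computed alike it is the allowance that counts: 1.8 kcal/mol around the barrier at M06-2X/def2-TZVP with the median added, as in eight of ten or more of these steps. For this step the sum is 82.7 kcal/mol and the barrier at ωB97M-V/def2-TZVP 83.6 kcal/mol: 0.9 kcal/mol apart, within the allowance; taken as it is, the barrier at M06-2X/def2-TZVP misses that at ωB97M-V/def2-TZVP by 1.3 kcal/mol; this step is one of the 808 steps counted.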